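In `c1(n([C@H]2[C@H](O)[C@@H]([C@@H](CO)O2)O)c2c(c(N)ncn2)n1)[C:1]#[CH:6].[N:2](c1ccc(OC)cc1)=[N+:8]=[N-:3]>>c12c(n([C@H]3[C@H](O)[C@H](O)[C@@H](CO)O3)c(-[c:1]3[n:2]([n:8][n:3][cH:6]3)-c3ccc(cc3)OC)n1)ncnc2N`, C1 of the substrate's alkyne is joined to a ring carbon of the base. That ring carbon lies between two ring nitrogens, and one of these bears the sugar. The other alkyne carbon, C6, carries only a hydrogen. The base is a fused pair of rings, one of five atoms and one of six. The amino group stands on the ring of six atoms. The sugar carries three hydroxyl groups, and none of these is among the reacting atoms. In the anisyl azide, N2 bears the aryl ring with its methoxy group in the para position, N8 is the middle atom of the azide, and N3 is its terminal atom.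

What must change between the two sides? Which azide nitrogen meets which alkyne carbon? The product drawing answers that. C6-N3 is a new bond, and C1-N2 is a new bond. In the product the aryl ring stands on N2, the base stands on C1, C6 keeps its hydrogen, and N8 links N2 to N3, so a ring closes through these atoms. In the drawing no bond breaks.

This is a cycloaddition of an azide to a terminal alkyne that gives the 1,5-triazole. The source of the energies and geometries is a neural network potential, OrbMol v2. The potential was built to copy ωB97M-V with def2-TZVPD. A small network trained on similar steps at the potential's target DFT level corrected both geometries and energies.

Which of the new bonds is the shorter at the transition state? C6-N3 at the saddle point, 2.10 Å, is shorter than C1-N2, 2.15 Å.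

What do those distances become in the product? The product side has C6-N3 at 1.36 Å at the product end and a C1-N2 distance of 1.35 Å at the product end.

How high is the climb to the saddle point? The zero is the complex of both partners, in gas-phase electronic energy. For this step the computation shows a barrier of 23.5 kcal/mol. One conformer and arrangement of the partners was followed, and a lower one is not ruled out.

Where does the step end in energy? The computed answer is a reaction energy of -65.2 kcal/mol from the first minimum to the last.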